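`C[CH:3]=[C:4]=O.O=[N+]([O-])c1cccc([CH:5]=[O:2])c1>>C[C@H:3]1[C:4](=O)[O:2][C@@H:5]1c1cccc([N+](=O)[O-])c1`

`O=[C:4]=[CH:3]F.O=[N+]([O-])c1cccc([CH:5]=[O:2])c1>>O=[N+]([O-])c1cccc([C@@H:5]2[C@@H:3](F)[C:4](=O)[O:2]2)c1`

Read from left to right, both reactions drawn here are of one class: each is a [2+2] cycloaddition of a ketene with a carbonyl compound to a beta-lactone.

The single change between the two structures lies on C3: the methyl member carries a methyl group there, and the fluoro member carries a fluorine atom. Everything else in the two starting drawings is identical. In each member the ketene is a chain in which C3 is doubly bonded to C4 and C4 is doubly bonded to its oxygen atom; C3 also bears one hydrogen atom. The partner in both is a benzaldehyde with a nitro group in the meta position, and its formyl group consists of C5, doubly bonded to O2, with one hydrogen atom on C5. Two bonds form in each reaction. C3-C5 forms between the substituted end of the ketene and the formyl carbon, and C4-O2 forms between the central ketene carbon and the formyl oxygen. The drawing has no bond that breaks outright. C3-C4 drops to a single bond, and C5-O2 drops to a single bond. The varied group stands directly on C3, an atom that gains a bond. Each product is a four-membered ring of three carbon atoms and one oxygen atom. In that ring C4 retains its carbonyl oxygen, and C5 carries the nitrophenyl ring and one hydrogen atom. Both products are drawn with a defined configuration at C3 and C5.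

The level B3LYP-D3(BJ)/def2-SVP and the gas phase hold for every barrier here; both members' barriers are counted from the separated molecules; which barrier is the lower is said only for gaps over 1.0 kcal/mol; each structure is optimised at B3LYP-D3(BJ)/def2-SVP, and the harmonic frequencies are computed on it at the same level; 298.15 K and 1 atm, ideal gas, are the conditions of the free energies; the free energy, unlike the electronic energy, counts that two separate molecules give up free motion to reach one saddle point.

In electronic energy the barrier is 16.3 kcal/mol for the methyl member and 6.3 kcal/mol for the fluoro member; the fluoro member's is the lower by 10.0 kcal/mol.

In free energy one finds a barrier of 29.7 kcal/mol for the methyl member and of 19.7 kcal/mol for the fluoro member, a gap of 10.0 kcal/mol with the fluoro member as the lower.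

From electronic energy to free energy the methyl member's barrier moves by +13.4 kcal/mol and the fluoro member's by +13.4 kcal/mol: taken as the fluoro member's barrier less the methyl member's, the gap is -10.0 kcal/mol before the change and after, no move to the tenth.

Over 461 counted pairs, made of 357 reactions of this class, a barrier's move has a median size of 14.1 kcal/mol, a gap's move one of 0.3 kcal/mol, and eight of ten gaps move by no more than 0.8 kcal/mol; among the 338 pairs with a called gap in electronic energy the order is the same in free energy for 325, the other way round for none and too close to call for 13; the count holds this pair too.

For a further pair of this class, the gap in electronic energy stands for the gap in free energy, give or take 0.8 kcal/mol in eight cases of ten; a barrier by itself moves by 14.1 kcal/mol in the median, at least twice as far as a gap (0.3 kcal/mol); the 0.8 kcal/mol comes from the spread of the gaps' moves and holds nothing of the error of the harmonic treatment.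

This pair's gap moves by 0.0 kcal/mol, within the 0.8 kcal/mol that eight of ten keep; and the order stands: the lower barrier is the fluoro member's in electronic energy and in free energy.

How often such an estimate holds was counted on some computed cases of the class; for further cases it may hold less often.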